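An indazole, a five-membered ring fused to a six-membered ring, is joined through an amino nitrogen to a pyrimidine ring, and that pyrimidine is joined through a second amino nitrogen to a benzene ring. The indazole also carries, on its five-membered ring, an acylamino side chain that ends in a dimethylamino group, and the pyrimidine carries a chlorine atom. The whole structure reads `c1ccc[c:5]([c:1]1Nc1c(Cl)cnc([n:8]1)Nc1cc2c(cc1)c(n[nH]2)NC(CN(C)C)=O)[NH:2][C:4]([C:7](Cl)(Cl)Cl)=[O:3]`. On the benzene ring, C1 bears the amino link to the pyrimidine, and the adjacent C5 bears N2, the nitrogen of a trichloroacetamide group. N2 holds H2 and the carbonyl carbon C4; C4 holds O3 and C7, and C7 holds three chlorine atoms. N8 is the pyrimidine nitrogen adjacent to the carbon that carries the amino link from C1. The moving part is the bond C4-N2, which joins the carbonyl carbon to the nitrogen on the ring. No bond forms or breaks: this is a turn around the carbon-nitrogen bond of an N-aryl amide. The side of O3 is held by C5 in the form it leaves and by H2 in the form it reaches. Both energies and geometries stem from the neural network potential OrbMol v2.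

The forecaster had the drawing, the type of step and a note on the start, and no number. It read the axis as a bond with partial double-bond character and took the start for the usual secondary amide arrangement, with C5 on the side of O3, the small H2 facing the bulky trichloromethyl group, and the ortho amino hydrogen reaching O3 in a modest stabilising contact. It then reasoned that the end form pushed the aryl ring against the trichloromethyl group, that the ring had to twist out of the amide plane and give up conjugation, and that the contact to O3 was lost, with only a slight gain from H2 lying near O3, and it judged that form clearly uphill. For the barrier it looked to the nitrogen lone pair's donation into the carbonyl, which the electron-poor trichloroacetyl group strengthened and the aryl group weakened. Crowding around C4 eased at the perpendicular geometry, it argued, while the lost contact worked the other way, and the gas phase gave the ground state no polar stabilisation. At the saddle it pictured the axis stretching toward a single bond, with the electron-poor carbonyl carbon holding it fairly short.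

The scale is gas-phase electronic energy, from the starting form. The path over the top passes a saddle point 19.3 kcal/mol above the start. The path started from a single starting conformer. On the barrier the forecaster gave 18.0 kcal/mol, which is 1.3 kcal/mol too low. Counted from the start, the final form is 13.1 kcal/mol higher, which leaves 6.2 kcal/mol for the reverse step. For the end minus the start the guess came to 8.0 kcal/mol, 5.1 kcal/mol too low.

The geometry comes next. C4-N2 reads 1.42 Å in the transition state, against 1.35 Å in the form it leaves and 1.37 Å in the form it reaches. For the axis at the saddle point the forecast stood at 1.43 Å, 0.01 Å too long. The total of the bond angles around N2 moves from 360° through about 345° in the transition structure to 360°. C4-C7 turns as well on the way; C4-C7 stands at 1.55 Å at the transition state, against 1.56 Å in the form it leaves and 1.55 Å in the form it reaches. The turn itself is traced by two torsions. The dihedral angle O3-C4-N2-H2 runs from about 180° in the form it leaves to 55° in the transition state and to about 5° in the form it reaches, and in the form it leaves the torsion angle O3-C4-N2-C5 is about -5°, at the transition state -78°, in the form it reaches about 180°. At the transition state C5 and H2 straddle the carbonyl plane and lean toward O3. Only one of the two paths over the top was calculated. At the transition state the contact H2···N8 comes to 3.2 Å; it is 2.0 Å in the form it leaves and 3.1 Å in the form it reaches. A turn about C5-N2 comes with the motion; the departure from flat about C5-N2 runs from about 40° through about 20° in the transition structure to about 25°. The end form is thus flatter about this bond than the start, so the forecaster's guess that the ring had to twist further out of the amide plane did not hold. OrbMol v2 stands in for ωB97M-V/def2-TZVPD.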